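The groups on and next to the reacting atoms can be read from the drawn reaction `O=[N+]([O-])c1cccc([C:5]([CH:2]=[C:4]=[O:7])=[O:1])c1.C[C:10]#[CH:9]>>C[c:10]1[o:1][c:5](-c2cccc([N+](=O)[O-])c2)[cH:2][c:4](=[O:7])[cH:9]1`. The step drawn here, read from left to right, is a [4+2] cycloaddition of an alpha-oxoketene with an alkyne to a 4H-pyran-4-one. In the ketene, C4 carries a double bond to O7 and a double bond to C2, and C2 bears one hydrogen. A single bond joins C2 to C5, the carbon of a ketone group whose oxygen is O1. C5 also bears a benzene ring, and that ring has a nitro group meta to C5. The alkyne has its triple bond between C9 and C10; C9 carries a hydrogen and C10 a methyl group. The chain O1, C5, C2, C4 has O1 and C4 as its two ends, and these are the atoms that bond to the alkyne carbons. O1 bonds to C10, the carbon with the methyl group, and C4 bonds to C9, the carbon with the hydrogen. Two bonds form, O1-C10 and C4-C9. Within the chain, O1-C5 drops to a single bond, C2-C4 drops to a single bond, and C5-C2 rises to a double bond. In the alkyne part, C10-C9 drops to a double bond. The product holds a six-membered ring of O1, C5, C2, C4, C9 and C10, with O7 as the carbonyl oxygen on C4 and with the nitro-bearing benzene ring and the methyl group on the two carbons bonded to O1. No structure was relaxed in a solvent model: each such model acts on the gas-phase geometries as they are; every barrier here is an electronic energy at B3LYP-D3(BJ)/def2-SVP; the zero of every barrier is the separated molecules. This step has a barrier of 11.8 kcal/mol in the gas phase and one of 12.9 kcal/mol in a conductor-like polarizable continuum model of toluene: the change of medium shifts the barrier by +1.1 kcal/mol. In the class as counted, 277 steps, the barrier shifts by a median of +1.4 kcal/mol, in eight of ten steps by +0.8 kcal/mol to +1.8 kcal/mol; this step is one of the counted; it lies within that span. For a further step that belongs to this class, add 1.4 kcal/mol to the value in the gas phase, and the result estimates that step's barrier in the conductor-like model of toluene; the margin on that is 0.6 kcal/mol, the span's greatest distance from the median; no error of a continuum model is in that margin, only the spread of the shift. With this step's own numbers the rule reads 11.8 kcal/mol plus 1.4 kcal/mol, or 13.2 kcal/mol, beside 12.9 kcal/mol computed in the conductor-like model of toluene, and that leaves 0.3 kcal/mol, inside the margin; with nothing added the gap would be 1.1 kcal/mol. With the geometries unchanged, a better level, ωB97M-V/def2-TZVP, gives this step a gas-phase barrier of 19.4 kcal/mol.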